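`Brc1ccc(/[CH:4]=[CH:5]/[O:7][CH2:8][C:6]#[CH:9])cc1>>Brc1ccc([C@H:4]([CH:9]=[C:6]=[CH2:8])[CH:5]=[O:7])cc1`

`CCOC(=O)/[CH:4]=[CH:5]/[O:7][CH2:8][C:6]#[CH:9]>>CCOC(=O)[C@H:4]([CH:9]=[C:6]=[CH2:8])[CH:5]=[O:7]`

One class holds both reactions shown: taken from left to right as drawn, either one is a propargyl Claisen-type [3,3]-sigmatropic rearrangement to an allene.

Both reactions share one reacting frame. In the 4-bromophenyl member and in the ethoxycarbonyl member alike, the left-hand side is an ether: O7 carries the vinyl carbon C5 on one side and the propargyl methylene carbon C8 on the other, with C5 double-bonded to C4 and C8 joined to C6, the inner carbon of the terminal alkyne C6-C9. The right-hand side of each is an aldehyde with C5 as its carbonyl carbon, and C4 there bears that formyl group and an allene made up of C9, C6 and C8, attached through C9. The right-hand side has a new carbon-carbon bond, C4-C9, and has lost the ether bond O7-C8. C5-O7 rises to a double bond and C4-C5 drops to a single bond. C8-C6 rises to a double bond, and C6-C9, triple on the left, is double on the right. The one group changed is the substituent on C4: the 4-bromophenyl member has a 4-bromophenyl group, bonded through a ring carbon, and the ethoxycarbonyl member has an ethoxycarbonyl group, bonded through its carbonyl carbon. On each side this group stands directly on C4, an atom whose bonds change.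

At neither level is a structure relaxed again: reactants and products stand as optimised at B3LYP-D3(BJ)/def2-SVP; both reaction energies are defined alike: the difference between the reactant and the product, each at its lowest located minimum, with the left-hand side subtracted; lower means more negative or less positive, and a lower member is named only where the two differ by more than 1.0 kcal/mol; the reaction energies compared are electronic ones, for the gas phase. The reaction energies at B3LYP-D3(BJ)/def2-SVP are -19.5 kcal/mol (the 4-bromophenyl member) and -15.9 kcal/mol (the ethoxycarbonyl member), so that the 4-bromophenyl member lies 3.6 kcal/mol lower. At ωB97M-V/def2-TZVP the 4-bromophenyl member shows a reaction energy of -19.9 kcal/mol, the ethoxycarbonyl member one of -15.7 kcal/mol; the two differ by 4.2 kcal/mol, with the 4-bromophenyl member the lower. The ethoxycarbonyl member's reaction energy less the 4-bromophenyl member's equals the energy of an exchange on paper, in which the ethoxycarbonyl member's reaction runs forwards and the 4-bromophenyl member's backwards. Putting ωB97M-V/def2-TZVP in place of B3LYP-D3(BJ)/def2-SVP shifts the 4-bromophenyl member's reaction energy by -0.4 kcal/mol and the ethoxycarbonyl member's by +0.2 kcal/mol; that takes the difference from +3.6 kcal/mol to +4.2 kcal/mol: a change of 0.6 kcal/mol. Within the class (79 counted pairs from 54 reactions), a pair's difference changes by a median of 0.7 kcal/mol, against 0.8 kcal/mol for a reaction energy alone, both as sizes; in eight pairs out of ten the change is 1.4 kcal/mol or less; a lower member is named at B3LYP-D3(BJ)/def2-SVP in 69 pairs; at ωB97M-V/def2-TZVP that member stays lower in 65, gives way in none, and the call is too close in 4; this pair was itself counted. If a further pair from the class is to be judged, carry the difference at B3LYP-D3(BJ)/def2-SVP over unchanged; eight times out of ten the difference at ωB97M-V/def2-TZVP lies within 1.4 kcal/mol of that; the ranking is kept in 65 of 69 ranked pairs; one reaction energy alone shifts by 0.8 kcal/mol in the median, more than the 0.7 kcal/mol of a difference but short of double; the 1.4 kcal/mol reflects how the differences scatter, not how accurate either level is. Carried over unchanged, this pair's difference would be off by 0.6 kcal/mol, within the 1.4 kcal/mol allowed; the 4-bromophenyl member stays the lower member, at B3LYP-D3(BJ)/def2-SVP and at ωB97M-V/def2-TZVP.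

How often such an estimate holds was counted on some computed cases of the class; for further cases it may hold less often.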